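The bonds at stake in `[CH:9]#[N+:2][CH2-:3].C/[N:8]=[CH:6]/CC(F)(F)F>>C[N:8]1[CH2:3][N:2]=[CH:9][C@@H:6]1CC(F)(F)F` are C9-C6 and C3-N8: both form in the same step, and no bond is drawn as breaking. C6-N8 drops to a single bond, and N2-C9 drops from a triple to a double bond. The two carbons joined to N2 in `[CH:9]#[N+:2][CH2-:3]` are C9, at the end of the triple bond, and C3, the methylene end, which bears the formal negative charge while N2 bears the formal positive one. In `C/[N:8]=[CH:6]/CC(F)(F)F` the double bond joins C6 to N8, N8 carries a methyl group, and C6 carries a methylene group bearing the trifluoromethyl group. The product `CN1CN=C[C@@H]1CC(F)(F)F` is a five-membered ring.

One group separates the two reactions. In the hydrogen member C9 carries hydrogen; in the ethyl member, with `[CH2-:3][N+:2]#[C:9]CC` as the partner of the same `C/[N:8]=[CH:6]/CC(F)(F)F`, C9 carries an ethyl group and the product is `CC[C:9]1=[N:2][CH2:3][N:8](C)[C@@H:6]1CC(F)(F)F`. The group stands directly on an atom that gains a bond, at one end of C9-C6, while C3-N8 lies across N2 from it. What does the group do to the barrier? Does the change reach C3-N8 as well as C9-C6? What happens to the charge on C9, and where does each step end?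

Barriers are counted from the separated molecules; unless something else is named they are given in electronic energy, in the gas phase, at ωB97M-V/def2-TZVP//B3LYP-D3(BJ)/def2-SVP. With that convention in place, going from the hydrogen member to the ethyl member lowers the barrier in electronic energy above the separated molecules at ωB97M-V/def2-TZVP//B3LYP-D3(BJ)/def2-SVP in the gas phase by 1.5 kcal/mol, from 6.3 kcal/mol to 4.8 kcal/mol.

Next come the two transition states. The charges are IAO charges and the bond orders are of Wiberg's kind, in the IAO basis, at B3LYP-D3(BJ)/def2-SVP. The transition state is early in both members. In the hydrogen member, which of the two new bonds has come further? At the transition state of the hydrogen member, C9-C6 and C3-N8 are about equally far along. How do the two members compare across the forming bonds and the atoms around them? Set side by side, the two members are about the same in the mean share of their change in bond order that the two forming bonds have made, the charge on C3, the charge on C6, the charge on N8 and the synchronicity, all at the transition state.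

C9 is the atom that carries the group, and its charge comes next. In the calculation, the charge on C9 at the transition state of the ethyl member, 0.02 e, is more positive than that at the transition state of the hydrogen member, -0.13 e.

Where does each step end? For the two products, the reaction energy in electronic energy between the separate, relaxed molecules of the two sides at ωB97M-V/def2-TZVP//B3LYP-D3(BJ)/def2-SVP in the gas phase for the hydrogen member, -66.0 kcal/mol, is higher than that for the ethyl member, -67.8 kcal/mol. One last comparison returns to the barriers: the barrier in electronic energy above the separated molecules at B3LYP-D3(BJ)/def2-SVP in the gas phase for the hydrogen member, 3.5 kcal/mol, and that for the ethyl member, 2.5 kcal/mol, are about the same.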